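Look first at what sits around the reacting atoms in `O[C@H]1C(C)([C@@]2(Cc3c(O2)cc(C(C)=O)c([c:9]3)OC[CH:1]=[CH2:6])[C@@H](C)CC1)C>>[C@]12(Cc3[c:9]4c(c(C(C)=O)cc3O1)OC[CH:1][CH2:6]4)[C@@H](C)CC[C@@H](O)C2(C)C`. C9 is the aryl carbon with the unpaired electron. One ring neighbour of C9 carries the oxygen of the allyl ether, and the other carries a ring methylene. C6 is the terminal methylene of the allyl double bond, and C1 is the alkene carbon joined to the methylene on the ether oxygen. As drawn, the step is an attack of an aryl radical on an allyl group that makes a six-membered ring. The new bond is C6-C9, and C6-C1 falls to a single bond. The product has its unpaired electron on C1.

The forecaster reasoned that aryl radicals are very reactive and poorly stabilized. It expected a small intrinsic barrier and an early transition state for addition to the alkene. The forecaster thought attack at the unsubstituted C6 should be easy. The short ether tether should make the allyl group twist to bring C1 and C6 toward C9, and that should add some cost. Freezing the rotations of the allyl chain should add further to the free energy. With an early transition state, the forming C6-C9 bond should be long, and the tether should make it slightly tighter than in an intermolecular addition.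

Now the geometry. The reactant has a C6-C1 separation of 1.32 Å at the reactant end. The saddle point shows C6-C9 measuring 2.35 Å at the saddle and a C6-C1 distance of 1.34 Å in the transition state. The guess of 2.31 Å for C6-C9 came out 0.04 Å too short. The product has a C6-C9 distance of 1.51 Å in the path's last minimum and a C6-C1 distance of 1.48 Å at the product end.

How high is the step? Counting starts at the minimum on the reactant side, in gas-phase free energy (298 K, 1 atm, low modes after Grimme). The origin of both energies and geometries is a neural network potential, OrbMol v2. The computation returns a 7.2 kcal/mol barrier. The blind guess of 8.5 kcal/mol for the barrier was 1.3 kcal/mol too high. The balance of the step is a -38.0 kcal/mol reaction energy between the minima at either end. The path was traced from one initial conformer. The potential stands in for ωB97M-V with def2-TZVPD.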